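`C[C@@:7]1([CH:1]=O)[CH:6]=[CH:8][CH:3]=[C:9]1Cl>>C[C:7]1=[C:9](Cl)[CH:3]=[CH:8][C@H:6]1[CH:1]=O`

`C[C@:7]1([CH:1]=O)[CH:6]=[CH:8][CH:3]=[C:9]1C(=O)C(F)(F)F>>C[C:7]1=[C:9](C(=O)C(F)(F)F)[CH:3]=[CH:8][C@@H:6]1[CH:1]=O`

Each of the two reactions drawn here, read from left to right, is a [1,5]-sigmatropic shift of an acyl group around a cyclopentadiene ring.

What stays the same in the chloro member and the trifluoroacetyl member is the skeleton: a five-membered carbon ring with two double bonds, in which one saturated ring carbon carries a methyl group and a formyl group. In both reactants that ring carbon is C7, and the formyl carbon is C1. C7 has C6 and C9 as its ring neighbours; C6 is double-bonded to C8, C9 is double-bonded to C3, and C8 and C3 are joined by a single bond. The same bonds change in both reactions: C1-C7 breaks and C1-C6 forms, carrying the formyl group from C7 to its ring neighbour C6. Within the ring, C7-C9 rises to a double bond and C8-C3 rises to a double bond, while C6-C8 drops to a single bond and C3-C9 drops to a single bond. One group differs: C9 bears a chlorine atom in the chloro member and a trifluoroacetyl group, attached through its carbonyl carbon, in the trifluoroacetyl member. C9 is directly bonded to C7, the atom that loses the formyl group, and it is neither end of C1-C6. Each product is again a cyclopentadiene, its saturated ring carbon now C6, which carries a hydrogen atom and the formyl group.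

The two barriers have the same kind of zero: the reactant at its lowest located minimum; both media use one set of geometries, optimised in the gas phase; electronic energy and the level B3LYP-D3(BJ)/def2-SVP apply to every barrier here; two barriers that lie 1.0 kcal/mol or less apart count as too close to call.

The chloro member comes to a barrier of 14.0 kcal/mol in the gas phase, the trifluoroacetyl member to one of 14.4 kcal/mol: the two lie 0.4 kcal/mol apart, too close to call.

For the chloro member the barrier in a conductor-like polarizable continuum model of acetonitrile is 14.3 kcal/mol, for the trifluoroacetyl member it is 15.8 kcal/mol; the gap is 1.5 kcal/mol, and the lower barrier is the chloro member's.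

The chloro member's barrier moves by +0.3 kcal/mol from the gas phase to the conductor-like model of acetonitrile, the trifluoroacetyl member's by +1.4 kcal/mol; the gap between the two, counted as the trifluoroacetyl member's barrier less the chloro member's, changes from +0.4 kcal/mol to +1.5 kcal/mol, by 1.1 kcal/mol.

Taking the counted pairs of the class together, 119 pairs of 98 reactions, a gap moves by 0.3 kcal/mol in the median where a barrier moves by 0.4 kcal/mol (sizes alone), and by 0.7 kcal/mol or less in eight pairs of ten; 33 of the pairs have a gap that is called in the gas phase: in the conductor-like model of acetonitrile the order is kept in 28 of these, turned round in none and too close to call in 5; this pair is among those counted.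

Where a further pair of the class comes in, the gap in the conductor-like model of acetonitrile is usually found within 0.7 kcal/mol of the gap in the gas phase; a barrier by itself moves by 0.4 kcal/mol in the median, more than a gap (0.3 kcal/mol) but less than twice as far; what is counted is what the change of medium does to a pair's gap, not the error of the continuum model.

This pair's own move of the gap, 1.1 kcal/mol, lies beyond the 0.7 kcal/mol that covers eight cases of ten; and an order that cannot be called in the gas phase is called in the conductor-like model of acetonitrile: the lower barrier is the chloro member's.

How often such an estimate holds was counted on some computed cases of the class; for further cases it may hold less often.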